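Shown `[CH:6]#[N+:2][NH-:3].C[C:9]#[C:4]c1cccc(C(F)(F)F)c1>>C[c:9]1[nH:3][n:2][cH:6][c:4]1-c1cccc(C(F)(F)F)c1`, the forecaster reasoned that no bond of the heavy-atom skeleton would break and that the step should be strongly exothermic. As drawn, from left to right, this step is a 1,3-dipolar cycloaddition of a nitrile imine to an alkyne. Partner A is `[CH:6]#[N+:2][NH-:3]`, which bears N2, N3 and C6, and partner B is `C[C:9]#[C:4]c1cccc(C(F)(F)F)c1`, which bears C4 and C9.

What can be read from the drawing alone? C6 is the carbon end of partner A, and N3 is the nitrogen end that carries a hydrogen. C4 carries the aryl ring with its trifluoromethyl group, and C9 carries the methyl group. The bonds that must form are C6-C4 and N3-C9, and they close the ring of five atoms in the product. Three things then have to be known: how high the climb is, how long the two forming bonds are at the saddle point, and where on the path that point lies.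

The forecaster had an answer ready for each. It expected a strongly exothermic step to have an early transition state, with both forming bonds still long. The forecaster judged the carbon end of partner A to be the more nucleophilic terminus. It reasoned, mistakenly, that the trifluoromethyl group on the aryl ring would make C4 the more electrophilic alkyne carbon; an electron-poor ring tends instead to make the far carbon, C9, the more electrophilic one. It concluded that C6-C4 should be the shorter forming bond at the transition state and that N3-C9 should be the longer one. The forecaster reasoned that an unsubstituted partner A should be highly reactive and that an aryl alkyne should be a decent reaction partner, and it guessed a figure for the barrier on those terms.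

Each of these claims needs its number, and the energies come first. What follows is electronic energy at ωB97X-D/def2-TZVP on geometries from B3LYP-D3(BJ)/def2-SVP in the gas phase, with each barrier counted from the complex of the two partners, wherever nothing else is named. The whole step comes with a reaction energy of -104.3 kcal/mol at ωB97X-D/def2-TZVP//B3LYP-D3(BJ)/def2-SVP in the gas phase, in electronic energy, between the minima at the two ends of the path. Does the path pause anywhere on the way? The path has a single stage. The saddle point on it carries a single imaginary frequency of 390i cm-1. How high does it stand? The calculation puts the climb at a 17.3 kcal/mol barrier at ωB97X-D/def2-TZVP//B3LYP-D3(BJ)/def2-SVP in the gas phase, in electronic energy, above the complex of the two partners. The blind forecast of 11.0 kcal/mol for the barrier in electronic energy above the complex of the two partners at ωB97X-D/def2-TZVP//B3LYP-D3(BJ)/def2-SVP in the gas phase came out 6.3 kcal/mol too low.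

Which pairing of frontier orbitals between the two partners lies closer? The gap from the HOMO of partner B to the LUMO of partner A at B3LYP-D3(BJ)/def2-SVP, 5.9 eV, is larger than the gap from the HOMO of partner A to the LUMO of partner B at B3LYP-D3(BJ)/def2-SVP, 5.2 eV.

Next comes the geometry of the saddle point, one forming bond at a time. The optimised structure has C6-C4 at 2.32 Å at the transition state. The forecast of 2.25 Å for C6-C4 came out 0.07 Å too short, which counts as a hit. For the other forming bond, the same structure has N3-C9 at 2.41 Å. The forecast of 2.45 Å for N3-C9 came out 0.04 Å too long, which counts as a hit.

A distance means little without its end point, so what do these bonds reach in the ring? The path closes with C6-C4 at 1.43 Å at the product end of the path and N3-C9 at 1.36 Å.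

How far have the bonds come at the saddle point, then? Distances cannot say that directly, and bond orders are needed. By bond order is meant the Wiberg bond order in the IAO basis, by charge the IAO charge, at B3LYP-D3(BJ)/def2-SVP. The two new contacts carry a C6-C4 bond order of 0.23 at the transition state and an N3-C9 bond order of 0.20. The bonds already present in the partners stand at an N2-N3 bond order of 1.49, a C6-N2 bond order of 2.13 and a C4-C9 bond order of 2.50. C6-C4 has covered 17% of the way to its product bond order, and N3-C9 has covered 15% of the way to its product bond order. On average the two forming bonds stand at 16% of their change in bond order. The blind forecast that the transition state would be early holds: this is an early transition state.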